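`N#C[C@@H:2]1[C:6](=O)[CH:7]=[C:9]1c1ccco1`

What happens to this four-membered ring with a cyano group on it when it opens, and how high is the climb?

A good place to start is the drawing itself. The ring has four carbons: C2, C6, C7 and C9. C2 carries a cyano group and one hydrogen, and it is a stereocentre as drawn. Its neighbour C6 is the carbonyl carbon, with its oxygen doubly bonded. C7 carries one hydrogen and is joined by the ring's double bond to C9. C9 carries the furan ring, attached through the furan carbon next to the furan oxygen. So the cyano group sits on one end of the bond between C2 and C6, and the furan ring sits on C9, the other ring neighbour of C2.

Here is the step as drawn: `N#C[C@@H:2]1[C:6](=O)[CH:7]=[C:9]1c1ccco1>>N#C/[CH:2]=[C:9](\c1ccco1)[CH:7]=[C:6]=O`. As drawn, from left to right, this step is an electrocyclic ring opening of a cyclobutenone to a vinylketene.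

Compare the two sides atom by atom. On the right, C2 and C6 share no bond, so C6-C2 breaks. C6-C7 rises to a double bond, so C6 ends with double bonds on both sides, one to oxygen and one to C7. C9-C2 rises to a double bond, and C7-C9 drops to a single bond. The cyano group stays on C2 and the furan ring stays on C9.

Before any number comes in, here is what a forecaster expected from the structures alone. The forecaster pictured one concerted motion with no intermediate. That should give a path in a single stage through one transition state. The forecaster reasoned that opening the four-membered ring would release energy. It thought the ketene would give some of that back as a high-energy group. The step should then be close to thermoneutral or mildly downhill. From that the forecaster inferred a central transition state. The forecaster argued that the cyano group on C2 would stabilize the electron density developing there. It reasoned that the furan ring on C9 would conjugate with the new double bond and lower the product. The transition state should share in that gain. Both groups should trim the barrier.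

Now to the calculation, and first its terms. Energies are given in electronic energy at B3LYP-D3(BJ)/def2-SVP in the gas phase, unless something else is named, and a barrier is counted from the minimum at the reactant end of the path. By bond order is meant the Wiberg bond order in the IAO basis, by charge the IAO charge.

Follow the path from the ring end. The pair of atoms to watch is C6 and C2, the bond that breaks. At 22% of the stretch of the path in which the bonds change the electronic energy at B3LYP-D3(BJ)/def2-SVP in the gas phase is 9.6 kcal/mol above the minimum at the reactant end of the path, with C6-C2 at 1.79 Å (bond order 0.72).

Where on that stretch does the transition state lie? The transition state lies at 60% of the stretch of the path in which the bonds change. The climb to it is a barrier in electronic energy above the minimum at the reactant end of the path at B3LYP-D3(BJ)/def2-SVP in the gas phase that comes to 16.6 kcal/mol; beside it stands a barrier in electronic energy above the minimum at the reactant end of the path at ωB97M-V/def2-TZVP//B3LYP-D3(BJ)/def2-SVP in the gas phase that comes to 20.6 kcal/mol. On the height of that climb: the blind forecast of 27.0 kcal/mol for the barrier in electronic energy above the minimum at the reactant end of the path at B3LYP-D3(BJ)/def2-SVP in the gas phase lies 10.4 kcal/mol over the calculated value.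

For the breaking bond itself, C6-C2 is half changed at 54% of the stretch of the path in which the bonds change. As for where the saddle point sits, the blind forecast that the transition state would be central holds: judged by how far the bond changes have come, the transition state is central.

Beyond the transition state the same bond is the one to read again. At 74% of the stretch of the path in which the bonds change the electronic energy at B3LYP-D3(BJ)/def2-SVP in the gas phase is 14.6 kcal/mol above the minimum at the reactant end of the path, with C6-C2 at 2.27 Å (bond order 0.22). At 74% of that stretch the path is not yet at its end: the energy there lies 20.1 kcal/mol above the minimum at the product end of the path. The step has a reaction energy of -5.5 kcal/mol in electronic energy between the minima at the two ends of the path at B3LYP-D3(BJ)/def2-SVP in the gas phase.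

How many stages does the path have? The blind forecast that the path would run in one stage holds: the path has a single stage.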